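Start with the groups that sit around the metal in this step, shown here: `[Rh+2:5]<-1<-2<-3<-4(<-[n:2]5c(c6sccc6c(=O)n5CC)-c5scc[cH:1]5)(<-[cH]5[cH]1[cH-]2[cH]4[cH]53)[O:3]C(C(C)(C)C)=[O:4]>>[Rh+2:5]1<-2<-3<-4<-5(<-[n:2]6c(-c7[c:1]1ccs7)c1c(c(n6CC)=O)ccs1)(<-[O:3]=C(C(C)(C)C)[OH:4])<-[cH]1[cH-]2[cH]5[cH]4[cH]13`

At the start Rh5 carries cyclopentadienyl and pivalate. Beside them N2 sits on Rh5; it belongs to a thiophene fused to a pyridazinone, and the nitrogen next to it bears an ethyl group. On the carbon beside N2 hangs another thiophene, joined through a ring carbon next to its sulfur, and the neighbouring ring carbon is C1, which carries H1. Of the pivalate, O3 sits on the metal and O4 stands outward as the carbonyl oxygen.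

How do you read the marks between ligand and metal? An arrow in the drawing marks a ligand atom that lends electrons to the metal, and arrows from neighbouring carbons stand together for one side-on hold. OrbMol v2 (a neural network potential) yielded both energies and geometries. Which atoms take part? In the drawing Rh5-C1 and H1-O4 form while C1-H1 breaks. Follow that to the end of the drawing: the thiophene now holds Rh5 through C1 while N2 stays on the metal, giving a ring through Rh5, N2, C1 and the carbons between them. The pivalate has become pivalic acid, resting on Rh5 through O3; its carbonyl oxygen is now O3, and O4 is the hydroxyl oxygen. In kind, the step is a metalation of an aromatic carbon by rhodium, with the proton passed to a bound carboxylate.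

What does the drawing keep from you? Does C1 reach the metal before anything happens? Though it is not drawn, at the start C1 is in contact with Rh5. What about the charge? The complex holds a single positive charge, with no counterion.

Now for the shape at the three points. How far does the metal stand from C1 along the way? Rh5-C1 is 2.52 Å in the starting form, 2.18 Å at the top of the barrier and 2.01 Å in the final form. And the hydrogen on its way across? C1-H1 goes from 1.08 Å in the starting form to 1.28 Å at the top of the barrier. H1-O4 goes from 1.35 Å at the top of the barrier to 0.98 Å in the final form. How straight is its path? At the top of the barrier the angle C1-H1-O4 comes to 170°. What of the bite at the metal? The angle N2-Rh5-C1 runs from 78° at the top of the barrier to 78° in the final form. Do the other holds on the metal stay put? Rh5-N2 passes from 2.12 Å in the starting form to 2.16 Å at the top of the barrier and to 2.17 Å in the final form, and Rh5-O3 is 2.03 Å in the starting form, 2.06 Å at the top of the barrier and 2.13 Å in the final form.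

Turn to the energies. OrbMol v2 imitates ωB97M-V/def2-TZVPD; a small network taught at that level on like steps corrected the electronic energies. The electronic energies hold no zero-point energy, while a hydrogen moves in this step. Gas-phase electronic energy is meant, counted from the first minimum. How far up is it? The step takes a climb of 5.9 kcal/mol to the saddle point. A single starting conformer underlies the barrier. Where does the count begin? The barrier is counted from the form with one free carboxylate arm, not from the chelate. And where does the path end? Counted from the start, the final form is 11.9 kcal/mol lower. What lies outside this picture? Only this step of the cycle was calculated.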